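`C#C[c:8]1[cH:9]cn[nH:1]1`

Let us start with the bonds. C9-H9 breaks and C8-H9 forms: the hydrogen H9 leaves ring carbon C9 for its neighbour C8, the carbon that carries the ethynyl group and is bonded to N1. We draw the starting material as `C#C[c:8]1[cH:9]cn[nH:1]1`, a five-membered ring with two adjacent nitrogens. The product is `C#C[C@@H:8]1[C+:9]=C[N-][NH:1]1`. In that drawing C8 has four substituents, C9 carries a formal positive charge and has no hydrogen, and the nitrogen next to N1 carries a formal negative charge. At the saddle point C8, C9 and H9 form a three-membered ring, and N1 stands outside it.

Now the questions we write on the board. How high is the barrier for moving H9 across C8-C9? Where does the charge-separated product lie against the starting ring? And how does each of these numbers differ from one level to another, given that the saddle point and the minima on both sides were optimised once only? One convention before any number: unless something else is named, an energy here is an electronic energy at B3LYP-D3(BJ)/def2-SVP in the gas phase, and a barrier is counted from the minimum at the reactant end of the path.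

For the geometry's own level and the others we write down that on the geometries optimised at B3LYP-D3(BJ)/def2-SVP, the saddle point's and those of the minima on both sides, the barrier in electronic energy above the minimum at the reactant end of the path in the gas phase comes to 89.2 kcal/mol at B3LYP-D3(BJ)/def2-SVP, 89.3 kcal/mol at B3LYP/def2-SVP, 87.8 kcal/mol at M06-2X/def2-TZVP and 84.9 kcal/mol at ωB97M-V/def2-TZVP. What does the dispersion term do here? We note that at B3LYP-D3(BJ)/def2-SVP, in electronic energy, the D3(BJ) dispersion term moves the barrier, counted from the minimum at the reactant end of the path, by 0.0 kcal/mol, which counts as about the same.

Next we ask about the product end. The optimised minima yield a reaction energy in electronic energy between the minima at the two ends of the path at B3LYP-D3(BJ)/def2-SVP in the gas phase that comes to 87.2 kcal/mol. The single points with the dispersion term left out show a reaction energy in electronic energy between the minima at the two ends of the path at B3LYP/def2-SVP//B3LYP-D3(BJ)/def2-SVP in the gas phase that comes to 87.3 kcal/mol.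

Then we turn to the two levels with another basis set, one at a time. For the barrier, in electronic energy in the gas phase, the change from B3LYP-D3(BJ)/def2-SVP to M06-2X/def2-TZVP//B3LYP-D3(BJ)/def2-SVP lowers the barrier, counted from the minimum at the reactant end of the path, by 1.4 kcal/mol. For the product end we find a reaction energy in electronic energy between the minima at the two ends of the path at M06-2X/def2-TZVP//B3LYP-D3(BJ)/def2-SVP in the gas phase that comes to 86.7 kcal/mol.

The other one remains. Here in electronic energy in the gas phase, the change from B3LYP-D3(BJ)/def2-SVP to ωB97M-V/def2-TZVP//B3LYP-D3(BJ)/def2-SVP lowers the barrier, counted from the minimum at the reactant end of the path, by 4.3 kcal/mol. For the product end we write a reaction energy in electronic energy between the minima at the two ends of the path at ωB97M-V/def2-TZVP//B3LYP-D3(BJ)/def2-SVP in the gas phase that comes to 83.3 kcal/mol.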